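Two bonds have to be made in `CC(C)(C)/[CH:6]=[N+:7](/C)[O-:9].C[C:8]#[C:1]Br>>CC(C)(C)[C@H:6]1[N:7](C)[O:9][C:8](C)=[C:1]1Br`: C6-C1 and O9-C8. C6 carries the tert-butyl group, and N7 carries a methyl group and O9; N7 bears the formal positive charge and O9 the formal negative one. In the other partner, C1 carries the bromine and C8 a methyl group. C6-N7 drops to a single bond. C1-C8 is triple in `C[C:8]#[C:1]Br` and double in `C[C:8]1=[C:1](Br)[C@@H:6](C(C)(C)C)[N:7](C)[O:9]1`, where C6, N7, O9, C8 and C1 make up a ring of five atoms. As drawn, from left to right, this step is a 1,3-dipolar cycloaddition of a nitrone to an alkyne.

One saddle point lies between these two ends. How high does it stand? In which kind of energy is that height told, and from which starting point is it counted? Here the level is ωB97M-V/def2-TZVP//B3LYP-D3(BJ)/def2-SVP in the gas phase, energies are told in electronic energy and a barrier is measured from the separated molecules, save where something else is named. The calculation places the saddle point at a 15.4 kcal/mol barrier in electronic energy above the separated molecules at ωB97M-V/def2-TZVP//B3LYP-D3(BJ)/def2-SVP in the gas phase.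

Each further kind of energy brings a number of its own for the same structure. Zero-point energy is the next term to enter. The computed step now has a 16.4 kcal/mol barrier in electronic energy with zero-point energy above the separated molecules at ωB97M-V/def2-TZVP//B3LYP-D3(BJ)/def2-SVP in the gas phase. The enthalpy of activation is the heat content of the transition state minus that of the reactants, with zero-point and thermal energy included. On that footing the step shows a 16.0 kcal/mol barrier in enthalpy above the separated molecules at ωB97M-V/def2-TZVP//B3LYP-D3(BJ)/def2-SVP in the gas phase. Next comes a 28.1 kcal/mol barrier in free energy (harmonic, 1 atm) above the separated molecules at ωB97M-V/def2-TZVP//B3LYP-D3(BJ)/def2-SVP in the gas phase. Its counterpart for the other standard state is a 26.3 kcal/mol barrier in free energy (harmonic, 1 M) above the separated molecules at ωB97M-V/def2-TZVP//B3LYP-D3(BJ)/def2-SVP in the gas phase. A separate treatment of the low modes leads to a 29.0 kcal/mol barrier in free energy (low modes after Grimme, 1 atm) above the separated molecules at ωB97M-V/def2-TZVP//B3LYP-D3(BJ)/def2-SVP in the gas phase, and with the other standard state to a 27.1 kcal/mol barrier in free energy (low modes after Grimme, 1 M) above the separated molecules at ωB97M-V/def2-TZVP//B3LYP-D3(BJ)/def2-SVP in the gas phase.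

Every number up to here starts from molecules apart from each other. The two partners also form a complex, and that minimum is a starting point of its own. How far apart do the two zeros lie? Counted from the complex of the two partners the barrier in electronic energy at B3LYP-D3(BJ)/def2-SVP in the gas phase is 9.1 kcal/mol higher than counted from the separated molecules. The depth of the complex is no sharp number here: in a double-zeta basis close partners borrow each other's basis functions, and that lowers both the complex and the transition state by a few kcal/mol against the separated molecules. The bare count in the calculation is a 22.5 kcal/mol barrier in electronic energy above the complex of the two partners at ωB97M-V/def2-TZVP//B3LYP-D3(BJ)/def2-SVP in the gas phase. For the heat content, the step has a 21.7 kcal/mol barrier in enthalpy above the complex of the two partners at ωB97M-V/def2-TZVP//B3LYP-D3(BJ)/def2-SVP in the gas phase. The free-energy count with the separate low-mode treatment has a 24.1 kcal/mol barrier in free energy (low modes after Grimme, 1 atm) above the complex of the two partners at ωB97M-V/def2-TZVP//B3LYP-D3(BJ)/def2-SVP in the gas phase.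

Where does the step lead?

The step has a -50.0 kcal/mol reaction energy in electronic energy between the minima at the two ends of the path at ωB97M-V/def2-TZVP//B3LYP-D3(BJ)/def2-SVP in the gas phase. The path shows a -46.4 kcal/mol reaction energy in electronic energy between the minima at the two ends of the path at B3LYP-D3(BJ)/def2-SVP in the gas phase.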